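`C=C/[CH:1]=[N+:5](\C)[CH2-:6].N#CC[CH:7]=[CH2:2]>>C=C[C@@H:1]1[N:5](C)[CH2:6][C@H:7](CC#N)[CH2:2]1`

`C/[N+:5]([CH2-:6])=[CH:1]\[C:9](C)=O.N#CC[CH:7]=[CH2:2]>>C[N:5]1[CH2:6][C@H:7](CC#N)[CH2:2][C@@H:1]1[C:9](C)=O`

One class holds both reactions shown: taken from left to right as drawn, either one is a 1,3-dipolar cycloaddition of an azomethine ylide to an alkene.

The single change between the two reactions is the group on C1: the vinyl member carries a vinyl group there, the acetyl member an acetyl group, bound to C1 through its carbonyl carbon C9. On the left-hand side of each reaction stand two molecules. One is an azomethine ylide, in which C1 is doubly bonded to N5, N5 bears a methyl group and a formal positive charge, and C6 is a methylene end with a formal negative charge, bonded to N5. The other is an alkene with a terminal carbon C2, doubly bonded to C7, which bears a cyanomethyl group; it is the same molecule in both members. On the right-hand side stands one molecule, a neutral ring of five atoms: N5, C1, C2, C7 and C6. Two bonds are new there, for both members alike: C1-C2 forms and C6-C7 forms. C1-N5 drops to a single bond, C2-C7 drops to a single bond, and the formal charges on N5 and C6 are gone. The changed group stands directly on C1, an atom whose bonds change, on both sides of each reaction: on the left on the ylide carbon bonded to N5, on the right on the ring carbon between N5 and C2.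

Structures are not part of the comparison: reactants and products are those optimised at B3LYP-D3(BJ)/def2-SVP for both levels; a difference of 1.0 kcal/mol or less is too close to call; above that, the lower reaction energy is the more negative or less positive one; what is compared throughout is the electronic reaction energy in the gas phase; a reaction energy is, for both members, the difference between the separate, relaxed molecules of the two sides, left-hand side subtracted from right-hand side.

For the reaction energy at B3LYP/def2-SVP the calculation returns -55.8 kcal/mol for the vinyl member and -46.5 kcal/mol for the acetyl member, so that the vinyl member lies 9.3 kcal/mol lower.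

The vinyl member has a reaction energy of -63.1 kcal/mol at B3LYP-D3(BJ)/def2-SVP, the acetyl member one of -55.0 kcal/mol; the vinyl member's reaction energy is the lower of the two, by 8.1 kcal/mol.

On paper, the acetyl member's reaction forwards and the vinyl member's backwards add up to an exchange, whose energy is the acetyl member's reaction energy less the vinyl member's.

Putting B3LYP-D3(BJ)/def2-SVP in place of B3LYP/def2-SVP shifts the vinyl member's reaction energy by -7.3 kcal/mol and the acetyl member's by -8.5 kcal/mol; the difference between the two changes by 1.2 kcal/mol, from +9.3 kcal/mol to +8.1 kcal/mol.

The count for this class covers 381 pairs built from 354 reactions: signs aside, the median is 7.8 kcal/mol for a reaction energy's shift and 0.7 kcal/mol for a difference's change, and 1.3 kcal/mol bounds the change in eight pairs out of ten; for the 302 pairs that can be ranked at B3LYP/def2-SVP, the ranking at B3LYP-D3(BJ)/def2-SVP is the same in 269, reversed in 2 and too close to call in 31; this pair is part of that count.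

For a pair of the class that was not counted, the difference at B3LYP/def2-SVP serves as the estimate at B3LYP-D3(BJ)/def2-SVP, to within 1.3 kcal/mol eight times out of ten; in 269 of the 302 ranked pairs the lower member stays the same; the 0.7 kcal/mol of a difference compares with 7.8 kcal/mol for a reaction energy on its own: at least double; the 1.3 kcal/mol reflects how the differences scatter, not how accurate either level is.

This pair: a change of 1.2 kcal/mol in the difference, within the 1.3 kcal/mol that covers eight pairs in ten; and the vinyl member keeps the lower reaction energy from B3LYP/def2-SVP to B3LYP-D3(BJ)/def2-SVP.

How often such an estimate holds was counted on some computed cases of the class; for further cases it may hold less often.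

On the same geometries the more reliable ωB97M-V/def2-TZVP gives reaction energies of -71.9 kcal/mol for the vinyl member and -61.8 kcal/mol for the acetyl member.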